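A: Start at the benzene ring with two hydroxyl groups in `Oc1ccc(O)cc1/C=N/[n:4]1[c:1]([n:3][nH]c1=S)-[c:5]1[c:6](ccc[cH:2]1)[CH3:7]`, case A.

B: From that ring a carbon-nitrogen double bond leads to N4, a member of a five-membered ring with three nitrogens and a sulfur on a double bond. C1 of that ring holds the second benzene ring through C5-C1.

A: Both energies and geometries were computed with OrbMol v2 (a neural network potential).

B: What flanks that bond? Next to the axis of case A, N4 bears a nitrogen substituent, N3 is bare, C6 bears a methyl group and C2 bears a hydrogen.

A: Now walk in from the methyl group of `[N+:10]([O-])([c:12]1[c:17]([cH:14]ccc1)-[c:15]1[n:9]c2ccccc2c([n:11]1/[N:13]=C/c1c(-c2ccncc2)nn(c1)-c1ccc(C)cc1)=O)=[O:16]`, case B. Its benzene ring sits on a five-membered ring with two adjacent nitrogens, and that ring also carries a pyridine ring.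

B: A carbon-nitrogen double bond then runs to N13-N11, and N11 belongs to a six-membered ring fused to a benzene ring and bearing a carbonyl group. C15 of that ring holds the last benzene ring through C15-C17.

A: And around that bond? Around C15-C17 of case B, N9 is bare, N11 bears a nitrogen substituent, C14 bears a hydrogen and C12 bears a nitro group.

B: In both, a benzene ring sits on a ring carbon held between two ring nitrogens. In each the step is a rotation around the bond that joins two aromatic rings, through the flat form.

A: At the moving part the benzene rings carry different groups, and the nitrogen ring is five-membered in case A, six-membered and fused in case B.

B: These molecules differ in more than the groups beside the axis.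

A: Take case A first. At the top of the barrier C6 of case A faces N3 and C2 faces N4. The twist about C5-C1 of case A moves from about 50° through 6° at the top of the barrier to about 70°. At the top of the barrier, where C6 of case A meets N3, H7···N3 is down to 2.51 Å.

B: What does the turn cost? Values are gas-phase electronic energy, measured from the starting minimum. The path takes a climb of 4.1 kcal/mol to the saddle point for case A. One starting conformer of each molecule was followed. End minus start of case A comes to 0.2 kcal/mol, and the two count as level. The potential aims to copy ωB97M-V in def2-TZVPD.

A: Now case B. Going through the plane brings N11 of case B past C14 and N9 past C12. The twist of one ring against the other of case B is about 55° in the starting form, 1° at the top of the barrier and about 85° in the final form. The dihedral angle N11-C15-C17-C12 of case B measures 179° at the top of the barrier.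

B: What happens at the two edges? Where N11 of case B passes C14, N13···H14 closes to 2.06 Å at the top of the barrier. Where N9 of case B passes C12, the nearest approach is N9···N10 at 2.50 Å. C15-C17 of case B reads 1.50 Å at the top of the barrier, against 1.49 Å in the starting form and 1.49 Å in the final form.

A: Does the nitro group stay still? A turn about C12-N10 of case B comes with the motion.

B: And the cost here? This path takes a climb of 14.4 kcal/mol to the saddle point for case B. The step of case B ends 2.0 kcal/mol above its start. One saddle point was found per molecule, and more may exist.

A: From the final form, the path has a return barrier of case B of 12.4 kcal/mol.

B: Case A passes over a barrier 10.3 kcal/mol lower than that of case B.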